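Let us put the step on the board: `CC/[C:4](=[CH:6]/[O:9][C:1](C)=O)[C:5](C)=[O:3]>>CC/[C:4]([CH:6]=[O:9])=[C:5](\C)[O:3][C:1](C)=O`. Start with what sits around the reacting atoms. On the left, C6 carries one hydrogen and O9, and O9 carries C1, the carbonyl carbon of an acetyl group. C6 is double-bonded to C4. C4 also bears an ethyl group and C5, and C5 carries a methyl group and the carbonyl oxygen O3. So O3 and O9 stand at the two ends of a chain that runs through C5, C4 and C6. On the left the acetyl group sits on O9; on the right it sits on O3. As drawn, from left to right, this step is a 1,5-shift of an acyl group between the two oxygens of an enol ester of a 1,3-dicarbonyl compound.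

Reading across the arrow, O3-C1 forms and O9-C1 breaks. In the drawing, C4-C6 drops to a single bond and C5-C4 rises to a double bond. O3-C5 drops to a single bond and C6-O9 rises to a double bond. The ethyl group stays on C4 and the methyl group stays on C5.

What does it cost to carry the acetyl group from O9 to O3? And once we have one saddle point, which number do we call its barrier? How far does that number move as we change the kind of energy?

We fix our terms at this point: unless something else is named, an energy here is an electronic energy at ωB97M-V/def2-TZVP on geometries from B3LYP-D3(BJ)/def2-SVP in the gas phase, and a barrier is counted from the reactant at its lowest located minimum. We start from the bare electronic energy, with a barrier in electronic energy above the reactant at its lowest located minimum at ωB97M-V/def2-TZVP//B3LYP-D3(BJ)/def2-SVP in the gas phase that comes to 19.6 kcal/mol.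

Same saddle point, next term on the board. With zero-point energy included, we write a barrier in electronic energy with zero-point energy above the reactant at its lowest located minimum at ωB97M-V/def2-TZVP//B3LYP-D3(BJ)/def2-SVP in the gas phase that comes to 18.7 kcal/mol. Enthalpy brings us to a barrier in enthalpy above the reactant at its lowest located minimum at ωB97M-V/def2-TZVP//B3LYP-D3(BJ)/def2-SVP in the gas phase that comes to 18.2 kcal/mol. For free energy we begin with every vibration treated as harmonic, and the calculation has a barrier in free energy (harmonic, 1 atm) above the reactant at its lowest located minimum at ωB97M-V/def2-TZVP//B3LYP-D3(BJ)/def2-SVP in the gas phase that comes to 20.1 kcal/mol.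

Now the soft vibrations. The treatment of low modes after Grimme gives each vibration an entropy between that of a harmonic oscillator and that of a free rotor, the softer the vibration, the closer to the rotor, while zero-point energy and enthalpy stay harmonic. Treated this way, the step shows a barrier in free energy (low modes after Grimme, 1 atm) above the reactant at its lowest located minimum at ωB97M-V/def2-TZVP//B3LYP-D3(BJ)/def2-SVP in the gas phase that comes to 19.6 kcal/mol.

That leaves the standard state. Taking the harmonic treatment again, we find a barrier in free energy (harmonic, 1 M) above the reactant at its lowest located minimum at ωB97M-V/def2-TZVP//B3LYP-D3(BJ)/def2-SVP in the gas phase that comes to 20.1 kcal/mol. With the low modes after Grimme, the board carries a barrier in free energy (low modes after Grimme, 1 M) above the reactant at its lowest located minimum at ωB97M-V/def2-TZVP//B3LYP-D3(BJ)/def2-SVP in the gas phase that comes to 19.6 kcal/mol.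

Where does the step lead? It ends with a reaction energy of 0.2 kcal/mol in electronic energy between the minima at the two ends of the path at ωB97M-V/def2-TZVP//B3LYP-D3(BJ)/def2-SVP in the gas phase. Beside it we write a reaction energy of -0.4 kcal/mol in electronic energy between the minima at the two ends of the path at B3LYP-D3(BJ)/def2-SVP in the gas phase.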